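`C[Si](C)(C)[C:7](=[O:9])[CH:3]=[C:8]=[O:1].C[CH:5]=[O:4]>>C[Si](C)(C)[C:7]1=[CH:3][C:8](=[O:1])[O:4][C@H:5](C)[O:9]1`

`C[Si](C)(C)[C:7](=[O:9])[CH:3]=[C:8]=[O:1].FC(F)(F)[CH:5]=[O:4]>>C[Si](C)(C)[C:7]1=[CH:3][C:8](=[O:1])[O:4][C@H:5](C(F)(F)F)[O:9]1`

Taken from left to right as drawn, the one reaction is a [4+2] cycloaddition of an alpha-oxoketene with a carbonyl compound to a 1,3-dioxin-4-one and so is the other.

The single change between the two structures is the group on C5: a methyl group in the methyl member, a trifluoromethyl group in the trifluoromethyl member. The left-hand side of each reaction holds two molecules. One is the same in both members: a chain in which C7 bears a trimethylsilyl group and the carbonyl oxygen O9, and C3, carrying one hydrogen, links C7 to the ketene carbon C8 with its oxygen O1. The other is an aldehyde, with C5 doubly bonded to O4 and carrying one hydrogen and the varied group. The right-hand side of each reaction is one molecule with a six-membered ring. That ring runs through C7, C3, C8, O4, C5 and O9. Two bonds are new on the right-hand side, the same in both members: O9-C5 and C8-O4. No link between two atoms is gone. C5-O4, O9-C7 and C3-C8 each drop to a single bond, and C7-C3 rises to a double bond. The varied group stands directly on C5 on both sides, an atom whose bonds change: C5 is an end of O9-C5 and of C5-O4.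

The four numbers rest on the structures optimised in the gas phase; the reaction energies compared are electronic ones, from the single level B3LYP-D3(BJ)/def2-SVP; which member has the lower, that is the more negative, reaction energy is said only for differences above 1.0 kcal/mol; right-hand side less left-hand side, taken between the separate, relaxed molecules of the two sides: that is either member's reaction energy.

The reaction energies in the gas phase are -37.6 kcal/mol (the methyl member) and -40.1 kcal/mol (the trifluoromethyl member); the two differ by 2.5 kcal/mol, with the trifluoromethyl member the lower.

The methyl member has a reaction energy of -36.7 kcal/mol in a conductor-like polarizable continuum model of toluene, the trifluoromethyl member one of -39.3 kcal/mol: the trifluoromethyl member is lower in reaction energy by 2.6 kcal/mol.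

On paper, the trifluoromethyl member's reaction forwards and the methyl member's backwards add up to an exchange, whose energy is the trifluoromethyl member's reaction energy less the methyl member's.

From the gas phase to the conductor-like model of toluene, +0.9 kcal/mol is the shift of the methyl member's reaction energy and +0.8 kcal/mol that of the trifluoromethyl member's: the difference goes from -2.5 kcal/mol to -2.6 kcal/mol, a change of 0.1 kcal/mol.

Within the class (824 counted pairs from 468 reactions), a reaction energy shifts by 0.9 kcal/mol in the median, a difference by 0.3 kcal/mol (sizes only); eight in ten differences change by 0.6 kcal/mol at most; a lower member can be named in the gas phase in 551 pairs: in the conductor-like model of toluene the same member is lower in 524, the other in none, and the call is too close in 27; this pair is part of that count.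

For a pair of the class that was not counted, take the difference in the conductor-like model of toluene to be its value in the gas phase: within 0.6 kcal/mol of that value eight times out of ten; the lower member stays the lower in 524 of 551 pairs that can be ranked; for a single reaction energy the median shift is 0.9 kcal/mol, two times the difference's 0.3 kcal/mol or more; the accuracy of the continuum model is not what these counts test.

In this pair the difference changes by 0.1 kcal/mol, within the rule's 0.6 kcal/mol; in the gas phase as in the conductor-like model of toluene, the lower reaction energy belongs to the trifluoromethyl member.

How often such an estimate holds was counted on some computed cases of the class; for further cases it may hold less often.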